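`O=[C:10]1[C@H:5]2[C:2](c3ccccc3)=[CH:3][C@@H:7]([O:9]1)[C:1](Cl)=[CH:4]2`

Start with the bridge of this molecule, and keep your eye on the atoms around it. C10 is a carbonyl carbon, bonded to C5 on one side and to O9 on the other, and O9 is bonded to C7. Next to C5 you find C2, which carries the phenyl group and is double-bonded to C3. Next to C7 you find C1, which carries the chlorine and is double-bonded to C4. The step on the board is `O=[C:10]1[C@H:5]2[C:2](c3ccccc3)=[CH:3][C@@H:7]([O:9]1)[C:1](Cl)=[CH:4]2>>O=[C:10]=[O:9].Cl[c:1]1[cH:7][cH:3][c:2](-c2ccccc2)[cH:5][cH:4]1`. The step drawn here, read from left to right, is a retro-Diels-Alder loss of carbon dioxide from the bicyclic adduct of a 2-pyrone and an alkyne.

Two bonds break as drawn, C5-C10 and C7-O9. C10 and O9 leave as carbon dioxide, and the six ring carbons remain as a benzene ring with the chlorine on C1 and the phenyl group on C2.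

What would you predict from these structures alone? The forecaster reasoned that only new pi systems form here. The forecaster concluded that the path would run in one stage through a single transition state, with no intermediate. The forecaster judged the carbon-oxygen bond at C7 to be the weaker and the more polarized of the two. Stretching it should place partial positive character on C7, and the phenyl group on C2 should help to carry it. The forecaster thought that losing C5-C10 ahead of it would leave an unfavourable acyl-type centre. So C7-O9 should lengthen ahead of C5-C10. The forecaster expected a large driving force, with a very stable small gas released and a benzene ring gained. Such a fragmentation should have an early transition state. The forecaster reasoned that the barrier would come from two sigma bonds having to loosen.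

Now for the calculation. The level is B3LYP-D3(BJ)/def2-SVP in the gas phase and the energies are given in electronic energy, unless something else is named; a barrier is counted from the minimum at the reactant end of the path. By bond order is meant the Wiberg bond order in the IAO basis, by charge the IAO charge.

How many stages does the path have? The blind forecast that the path would run in one stage holds: the path runs in one stage.

Now watch C5-C10 and C7-O9 on the climb. At 26% of the stretch of the path in which the bonds change the electronic energy at B3LYP-D3(BJ)/def2-SVP in the gas phase is 13.2 kcal/mol above the minimum at the reactant end of the path, with C5-C10 at 1.66 Å (bond order 0.77), C7-O9 at 1.85 Å (0.57).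

Where does the transition state lie? The transition state comes at 35% of the stretch of the path in which the bonds change. On the matter of its position, the blind forecast that the transition state would be early holds: the two breaking bonds have made 37% of their change in bond order at the transition state, on average: by that measure (under 40% early, over 60% late) it is early; where it lies on the way, in per cent of the stretch, is another measure.

How high is it? The calculation gives a barrier in electronic energy above the minimum at the reactant end of the path at ωB97M-V/def2-TZVP//B3LYP-D3(BJ)/def2-SVP in the gas phase that comes to 19.1 kcal/mol. The path's own figure is a barrier in electronic energy above the minimum at the reactant end of the path at B3LYP-D3(BJ)/def2-SVP in the gas phase that comes to 14.3 kcal/mol. The blind forecast of 27.0 kcal/mol for the barrier in electronic energy above the minimum at the reactant end of the path at B3LYP-D3(BJ)/def2-SVP in the gas phase lies 12.7 kcal/mol over the calculated value.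

Do C5-C10 and C7-O9 change together or one after the other? The blind forecast that C7-O9 would change before C5-C10 along the path holds: along the path C5-C10 lags behind C7-O9. C7-O9 reaches half of its change at 35% of the stretch of the path in which the bonds change, and C5-C10 reaches half of its change at 53% of that stretch.

Take C5-C10 and C7-O9 once more, on the far side of the barrier. At 97% of the stretch of the path in which the bonds change the electronic energy at B3LYP-D3(BJ)/def2-SVP in the gas phase is 25.6 kcal/mol below the minimum at the reactant end of the path, with C5-C10 at 2.35 Å (bond order 0.09), C7-O9 at 2.39 Å (0.02). At 97% of that stretch the path is not yet at its end: the energy there lies 27.3 kcal/mol above the minimum at the product end of the path. The step has a -52.9 kcal/mol reaction energy in electronic energy between the minima at the two ends of the path at B3LYP-D3(BJ)/def2-SVP in the gas phase.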